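`C[C:3]([CH:5]=[CH2:6])=[CH2:1].O=C(C(F)(F)F)[CH:9]=[CH2:8]>>C[C:3]1=[CH:5][CH2:6][C@@H:9](C(=O)C(F)(F)F)[CH2:8][CH2:1]1`

`F[C:3]([CH:5]=[CH2:6])=[CH2:1].O=C(C(F)(F)F)[CH:9]=[CH2:8]>>O=C(C(F)(F)F)[C@H:9]1[CH2:6][CH:5]=[C:3](F)[CH2:1][CH2:8]1`

The pair shown is made of two reactions of a single class: each time, from left to right as drawn, a Diels-Alder reaction.

The single change between the two structures is the group on C3: a methyl group in the methyl member, a fluorine atom in the fluoro member. On the left-hand side of each reaction stand two molecules. One is a diene with the carbon chain C1, C3, C5, C6; the other carries a double bond between C8 and C9 and a trifluoroacetyl group on C9. On the right-hand side of each stands one molecule, with a six-membered carbon ring that runs through C1, C3, C5, C6, C9 and C8. The right-hand side has two bonds that the left-hand side lacks: C6-C9 and C1-C8 form. No bond breaks: C3-C1, C6-C5 and C9-C8 each drop to a single bond, and C5-C3 rises to a double bond. On both sides the changed group sits on C3, an atom whose own bonds change: on the left C3 is doubly bonded to C1 and singly to C5, on the right singly to C1 and doubly to C5. C3 stands next to C1, one end of a new bond, and C6, one end of the other, lies two bonds from it.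

The level B3LYP-D3(BJ)/def2-SVP and the gas phase are common to the four reaction energies; one definition serves both members: right-hand side less left-hand side, taken between the separate, relaxed molecules of the two sides; the four numbers rest on the structures optimised at B3LYP-D3(BJ)/def2-SVP, on which the harmonic frequencies are computed at the same level; reaction energies are ranked with their signs, the more negative being the lower, and not ranked at 1.0 kcal/mol or less apart; each free energy is that of ideal gases at 1 atm and 298.15 K; where two molecules become one, the free motion of two is traded for vibration in one, and the entropy so lost puts the reaction energy in free energy above the electronic one.

The methyl member has a reaction energy of -47.1 kcal/mol in electronic energy, the fluoro member one of -46.4 kcal/mol; with a difference of 0.7 kcal/mol no lower member is named.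

In free energy the reaction energy of the methyl member is -28.3 kcal/mol and that of the fluoro member -27.2 kcal/mol: a difference of 1.1 kcal/mol, and the methyl member lies lower.

On paper, the fluoro member's reaction forwards and the methyl member's backwards add up to an exchange, whose energy is the fluoro member's reaction energy less the methyl member's.

Between electronic energy and free energy the shifts in reaction energy are +18.8 kcal/mol for the methyl member, +19.2 kcal/mol for the fluoro member; the difference between the two changes by 0.4 kcal/mol, from +0.7 kcal/mol to +1.1 kcal/mol.

For this class the count runs over 3,577 pairs, which draw on 3,821 reactions: this change of the kind of energy shifts a reaction energy by 18.9 kcal/mol and the difference within a pair by 0.4 kcal/mol, median sizes; in eight pairs out of ten the difference changes by at most 0.8 kcal/mol; for the 2,301 pairs that can be ranked in electronic energy, the ranking in free energy is the same in 2,071, reversed in none and too close to call in 230; the pairs counted for the class include this pair.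

If a pair is a new one of this class, the difference in electronic energy is kept as the estimate in free energy, with 0.8 kcal/mol either way covering eight cases out of ten; the ranking is kept in 2,071 of 2,301 ranked pairs; single reaction energies are shifted at least twice as much, 18.9 kcal/mol against 0.4 kcal/mol in the median; what is measured is the change of the kind of energy, not the error of the harmonic treatment.

This pair: a change of 0.4 kcal/mol in the difference, within the 0.8 kcal/mol that covers eight pairs in ten; in electronic energy no lower member can be named, while in free energy the methyl member lies lower.

How often such an estimate holds was counted on some computed cases of the class; for further cases it may hold less often.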